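How high is the barrier of this ring-forming addition, and what else changes, when the group next to the aldehyde carbon is swapped?

Good question, and the drawing is the place to start. Take the ethoxy member: `C/[CH:6]=[CH:7]/[CH:8]=[CH:3]/Cl.CCOC[CH:1]=[O:5]>>CCOC[C@@H:1]1[C@H:6](C)[CH:7]=[CH:8][C@H:3](Cl)[O:5]1`. The diene `C/[CH:6]=[CH:7]/[CH:8]=[CH:3]/Cl` is the same in all four members. Its chain runs C6, C7, C8, C3, with a methyl group on C6 and a chlorine on C3. The aldehyde `CCOC[CH:1]=[O:5]` brings the carbon C1 and the oxygen O5, and C1 also bears a methylene carbon that carries the ethoxy group.

Two bonds form, C6-C1 and C3-O5, and the reacting atoms make a ring of six atoms at the transition state. Along the way C7-C8 gains double-bond character, while C6-C7, C8-C3 and C1-O5 each drop to a single bond. The product, `CCOC[C@H:1]1[O:5][C@@H:3](Cl)[CH:8]=[CH:7][C@H:6]1C`, is a six-membered ring in which O5 stands between C1 and C3.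

Only the aldehyde differs from member to member: `[O:5]=[CH:1]CF` for the fluoro member, `[O:5]=[CH:1]Cc1c(F)c(F)c(F)c(F)c1F` for the pentafluorophenyl member and `[O:5]=[CH:1]Cc1ccc(Br)cc1` for the 4-bromophenyl member. In each of them the varied group stands on the methylene carbon bonded to C1. The four fall into two pairs. In the ethoxy and fluoro members, an oxygen or a fluorine is bonded directly to that methylene carbon. In the pentafluorophenyl and 4-bromophenyl members, a carbon of a six-membered ring is bonded there.

What might one guess from these drawings alone? The forecaster reasoned that the barrier would fall as the aldehyde became a better acceptor. It thought that the pentafluorophenyl ring would pull density from the carbonyl through the methylene and would also lie against the diene with extra dispersion contact. The forecaster judged that this member would have the lowest barrier. The single fluorine was expected to activate the carbonyl well and to offer almost no such contact; the forecaster judged that the fluoro member would come second. The 4-bromophenyl group was expected to give comparable contact with weaker withdrawal, and the forecaster judged that it would come third. The forecaster reasoned that the ethoxy group would withdraw only modestly, that its oxygen lone pairs would push back into the carbonyl (a mistake, since the saturated methylene carbon between them rules out such conjugation) and that its flexible chain would offer little organised contact; it expected the highest barrier here.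

Time for numbers. Here the level is ωB97M-V/def2-TZVP//B3LYP-D3(BJ)/def2-SVP in the gas phase, energies are told in electronic energy and a barrier is measured from the separated molecules, save where something else is named.

The blind forecast that the barriers would rise in the order the pentafluorophenyl member, the fluoro member, the 4-bromophenyl member and the ethoxy member holds as far as the calculation tells them apart: in rising order of the barrier in electronic energy above the separated molecules at ωB97M-V/def2-TZVP//B3LYP-D3(BJ)/def2-SVP in the gas phase: the 4-bromophenyl member, 22.0 kcal/mol, and the fluoro member, 22.3 kcal/mol, and the pentafluorophenyl member, 22.5 kcal/mol, about the same; the ethoxy member, 25.7 kcal/mol. The calculation spans a range of 3.7 kcal/mol between the lowest and the highest value of the barrier in electronic energy above the separated molecules at ωB97M-V/def2-TZVP//B3LYP-D3(BJ)/def2-SVP in the gas phase in the series. For comparison, the method behind the geometries spans a range of 3.9 kcal/mol between the lowest and the highest value of the barrier in electronic energy above the separated molecules at B3LYP-D3(BJ)/def2-SVP in the gas phase in the series.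

Does the reaction energy move along with the barrier from member to member? In rising order of the reaction energy in electronic energy between the separate, relaxed molecules of the two sides at ωB97M-V/def2-TZVP//B3LYP-D3(BJ)/def2-SVP in the gas phase: the fluoro member, -30.1 kcal/mol; the ethoxy member, -28.8 kcal/mol; the 4-bromophenyl member, -27.6 kcal/mol, and the pentafluorophenyl member, -27.6 kcal/mol, about the same.

Now look inside the transition state. Bond orders are Wiberg bond orders in the IAO basis and charges are IAO charges, at B3LYP-D3(BJ)/def2-SVP. The transition state is central in all four members. The two new bonds stand at 1.99 Å for C6-C1 and 2.04 Å for C3-O5 at the transition state of the ethoxy member and 2.00 Å for C6-C1 and 2.04 Å for C3-O5 at the transition state of the fluoro member. The pair with a ring on the methylene carbon has 1.98 Å for C6-C1 and 2.05 Å for C3-O5 at the transition state of the pentafluorophenyl member and 1.96 Å for C6-C1 and 2.08 Å for C3-O5 at the transition state of the 4-bromophenyl member.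

How far has each bond come? C6-C1 has covered 50% of the way to its product bond order at the transition state of the ethoxy member, and C3-O5 has covered 31% of the way to its product bond order. C6-C1 has covered 53% of the way to its product bond order at the transition state of the 4-bromophenyl member, while C3-O5 has covered 30% of the way to its product bond order. At the transition state of the fluoro member, C6-C1 is further along than C3-O5, and at the transition state of the pentafluorophenyl member, C3-O5 is less advanced than C6-C1.

One atom worth comparing across the members is O5. It carries a charge of -0.47 e on O5 at the transition state of the ethoxy member and a charge of -0.46 e on O5 at the transition state of the fluoro member. The pair with a ring gives a charge of -0.46 e on O5 at the transition state of the pentafluorophenyl member and a charge of -0.48 e on O5 at the transition state of the 4-bromophenyl member.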